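The bonds to make and to break stand in the labelled reaction `C[N+:2](=[CH2:6])[CH-:4]/[CH:7]=[CH:8]\[CH3:10]>>C[N:2]([CH3:6])/[CH:4]=[CH:7]\[CH:8]=[CH2:10]`: H10-C6 forms and H10-C10 breaks.

As drawn, from left to right, this step is a [1,6] shift of hydrogen from a methyl group, cis to the dipole on the far carbon of the vinyl group, to the methylene end of a vinyl azomethine ylide, giving an N-methyl-1-aminodiene.

The reactant carries two formal charges: N2 bears the positive one and C4, a carbon with one hydrogen, the negative one. N2 is double-bonded to C6, a methylene carbon, and single-bonded to C4 and to a methyl group. C4 is joined to C7, and the C7-C8 double bond has C10, a methyl carbon, on C8, cis to C4. The product has no formal charges. Its N2 is an amine nitrogen bonded to C4 and to two methyl groups, one of them C6, which now has three hydrogens, the former H10 among them. C10 is a methylene end with two hydrogens. N2-C6 drops to a single bond, C8-C7 drops to a single bond, C7-C4 rises to a double bond, and C10-C8 rises to a double bond. Across the C7-C4 double bond of the product, N2 and C8 stand cis.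

Each reaction energy is taken between the reactant and the product, each at its lowest located minimum; the comparison is of electronic energies in the gas phase; the geometries come from B3LYP-D3(BJ)/def2-SVP and stay the same at both levels. This step's reaction energy is -22.1 kcal/mol at B3LYP-D3(BJ)/def2-SVP and -25.3 kcal/mol at ωB97M-V/def2-TZVP, a shift of -3.2 kcal/mol. Within the class, over 127 counted steps, the same change of level shifts the reaction energy by -4.5 kcal/mol in the median, by -5.7 kcal/mol to -3.3 kcal/mol in eight of ten; this step is among those counted and lies over that span. For a further step of this class, the reaction energy at ωB97M-V/def2-TZVP is estimated as the one at B3LYP-D3(BJ)/def2-SVP less 4.5 kcal/mol, give or take 1.2 kcal/mol (how far that span reaches from its median); it is the shift's spread that the margin measures: how near either level comes to the true value is another matter. For this step the rule yields -22.1 kcal/mol less 4.5 kcal/mol, that is -26.6 kcal/mol; the calculation at ωB97M-V/def2-TZVP has -25.3 kcal/mol, a gap of 1.3 kcal/mol, outside the margin; the rule aside, 3.2 kcal/mol separates the value at B3LYP-D3(BJ)/def2-SVP from the value at ωB97M-V/def2-TZVP.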